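In the unsaturated lactone ring of `O=c1o[cH:7][cH:1][cH:4][cH:9]1`, C9 is bonded to the ring carbonyl carbon and C7 to the ring oxygen, and each of the ring carbons C7, C1, C4 and C9 bears one hydrogen. In the alkene `CC(=O)N(C)[C:8](C)=[CH2:3]`, C8 bears a methyl group and a nitrogen that itself carries a methyl group and an acetyl group, whereas C3 is a methylene end with two hydrogens. The step as drawn is `O=c1o[cH:7][cH:1][cH:4][cH:9]1.CC(=O)N(C)[C:8](C)=[CH2:3]>>CC(=O)N(C)[C@:8]1(C)[C@@H:9]2C(=O)O[C@@H:7]([CH:1]=[CH:4]2)[CH2:3]1`. The step drawn here, read from left to right, is a Diels-Alder reaction of a 2-pyrone with an alkene. The ring atoms C7 and C9 stand at the two ends of a chain of four carbons, and these two atoms meet the alkene. C9, next to the carbonyl carbon, joins the substituted alkene carbon: the new bond C9-C8 forms. C7, next to the ring oxygen, joins the methylene end: the new bond C7-C3 forms. In the drawn lactone ring, C1-C7 and C9-C4 are double bonds and C4-C1 is a single bond. C1-C7 drops to a single bond, C9-C4 drops to a single bond, and C4-C1 rises to a double bond. The alkene bond C8-C3 drops to a single bond. The product is a bridged bicycle with C7 and C9 as bridgeheads, joined by three two-atom bridges: the carbonyl carbon with the ring oxygen, C4 with C1, and C8 with C3. A new six-membered carbocycle runs through C9, C8, C3, C7, C1 and C4. C8 is now a quaternary centre bearing the methyl group, the nitrogen, C3 and C9, and C3 is a ring methylene. Gas phase, electronic energies, barriers from the separated molecules; the geometries come from B3LYP-D3(BJ)/def2-SVP. This step's barrier reads 11.3 kcal/mol at B3LYP-D3(BJ)/def2-SVP and 18.8 kcal/mol at ωB97M-V/def2-TZVP, a move by +7.5 kcal/mol. In its class, 31 steps computed alike, the same change comes to +4.8 kcal/mol in the median and to between +3.9 kcal/mol and +6.6 kcal/mol in eight of ten: this step lies over the upper end of that span. In eight of ten or more of these steps the class's median, added to the barrier at B3LYP-D3(BJ)/def2-SVP, gave the barrier at ωB97M-V/def2-TZVP to within 1.8 kcal/mol: on a next step of the class computed alike allow for that much. For this step the sum is 16.1 kcal/mol and the barrier at ωB97M-V/def2-TZVP 18.8 kcal/mol: 2.7 kcal/mol apart, outside the allowance.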